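Every bond in this molecule stays in place across the step, and the start and the end carry the same drawing: `[NH:1]([C:5](=[O:2])[C@@H](C(C)C)c1ccc(Cl)cc1)[c:6]1[cH:3]ccnn1`. You asked what it costs to turn this amide, and the moving part is C5-N1, which joins the carbonyl carbon to the nitrogen bearing H1 and the diazine ring. The motion is a rotation around the carbon-nitrogen bond of an N-aryl amide. On the other side of the carbonyl sits a carbon holding an isopropyl group and a chlorophenyl ring. The source of both geometries and energies is OrbMol v2, which is a neural network potential.

The forecaster reasoned that turning C5-N1 broke the donation of the N1 lone pair into the carbonyl, and that the electron-poor diazine ring already competed for that lone pair and weakened the bond. At the saddle, it argued, the freed lone pair could push into the ring, and the branched carbon added some strain to the start, which together put the barrier below that of a simple secondary amide or an ordinary anilide. It read the start as the favoured trans amide, with the ring coplanar on the oxygen side, the hydrogen on C3 touching O2, and the dipoles well arranged. The end, it judged, lost all of this: the ring was pushed against the branched carbon, had to twist and lose conjugation, and H1 lay syn to O2 with a poorer dipole alignment. It therefore placed the end clearly uphill, further than in a plain anilide. At the saddle it pictured the axis stretched toward a single bond, with a slightly pyramidal nitrogen.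

Now for what came out. The potential imitates ωB97M-V/def2-TZVPD. Take the energies first. The scale is gas-phase electronic energy, from the starting minimum, save where noted. The turn costs a barrier of 18.4 kcal/mol in electronic energy. The path was followed from one starting conformer. Beside that figure stands 17.7 kcal/mol as the free energy of activation at 298 K (low modes treated after Grimme). The forecast of 15.0 kcal/mol for the barrier in electronic energy lay 3.4 kcal/mol too low. The ledger also holds 12.3 kcal/mol in electronic energy for the reverse step.

Counted from the start, the final form is 6.1 kcal/mol higher in electronic energy, and in free energy at 298 K the end lies at 6.0 kcal/mol against the start. On end minus start in electronic energy the forecaster named 5.5 kcal/mol, which is 0.6 kcal/mol too low.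

Next, follow the atoms around the axis. C6 and H1 trade places: C6 is on the side of O2 at the start, H1 at the end. The dihedral angle O2-C5-N1-H1 is about 180° at the start, 69° in the transition structure and about -20° at the end. The torsion O2-C5-N1-C6 moves from about -5° through -65° at the saddle point to about -165°. At the saddle point C6 and H1 straddle the carbonyl plane and lean toward O2.

The bond lengths come after that. C5-N1 runs from 1.37 Å through 1.46 Å at the saddle point to 1.38 Å. On the axis at the saddle point the forecaster gave 1.44 Å, which is 0.02 Å too short. C5-O2 runs from 1.22 Å through 1.20 Å at the transition state to 1.21 Å. At the saddle point the angle sum at N1 comes to about 345°; it is 360° at the start and 353° at the end. A turn about N1-C6 comes with the motion: at the transition state the twist about N1-C6 (zero when flat) comes to about 20°; it is about 5° at the start and about 65° at the end. One further route remains open to you on paper. Just one of the two ways over the top was computed.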